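A: Read the groups off the drawing: `C/[CH:7]=[CH:8]/[CH-:5][N+:6](C1OCCO1)=[CH2:9]>>C[C@H:7]1[CH2:9][N:6](C2OCCO2)[CH:5]=[CH:8]1`. C7 carries a methyl group and one hydrogen, C8 and C5 carry one hydrogen each, and C9 is a methylene end. N6 bears a ring substituent, bound through the carbon between two oxygens.

B: Where do the formal charges stand?

A: The plus stands on N6 and the minus on C5, two neighbouring atoms. In the product both charges are gone: N6 is a neutral ring nitrogen with three single bonds, and C7 is drawn as a stereocentre.

B: What links the two ends of that chain?

A: The chain runs C9, N6, C5, C8, C7. C9-C7 is the new bond, and it closes the ring. C5-C8 rises to a double bond. C8-C7 drops to a single bond, and N6-C9 drops to a single bond as well. As drawn, from left to right, this step is a 1,5-electrocyclisation of a C-vinyl azomethine ylide.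

B: What stays open, then? How high does the saddle point lie, from which starting point is that height counted, and at which level?

A: Take the convention for the count: energies are given in electronic energy at ωB97M-V/def2-TZVP//B3LYP-D3(BJ)/def2-SVP in the gas phase and a barrier is counted from the reactant at its lowest located minimum, unless something else is named. The calculation finds a barrier of 7.8 kcal/mol above the reactant at its lowest located minimum, in electronic energy at ωB97M-V/def2-TZVP//B3LYP-D3(BJ)/def2-SVP in the gas phase.

B: Does the minimum at the reactant end of the path give a starting point of its own?

A: It does, and counting from there the step has a barrier of 8.5 kcal/mol above the minimum at the reactant end of the path, in electronic energy at ωB97M-V/def2-TZVP//B3LYP-D3(BJ)/def2-SVP in the gas phase.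

B: Now keep the geometries and change the level. What comes out for this ring closure?

A: With the saddle point and the minima on both sides kept as optimised at B3LYP-D3(BJ)/def2-SVP, the barrier in electronic energy above the reactant at its lowest located minimum in the gas phase comes to 10.2 kcal/mol at B3LYP-D3(BJ)/def2-SVP, 9.3 kcal/mol at PBE0-D3(BJ)/def2-SVP, 9.2 kcal/mol at PBE0-D3(BJ)/def2-TZVP, 8.6 kcal/mol at ωB97X-D/6-311+G(d,p) and 7.8 kcal/mol at ωB97M-V/def2-TZVP.

B: And how does each shift look against the level of the geometry itself? Take them one at a time.

A: In electronic energy in the gas phase, the change from B3LYP-D3(BJ)/def2-SVP to PBE0-D3(BJ)/def2-SVP//B3LYP-D3(BJ)/def2-SVP moves the barrier, counted from the reactant at its lowest located minimum, by 0.9 kcal/mol: the two values count as about the same.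

B: The next one?

A: In electronic energy in the gas phase, the change from B3LYP-D3(BJ)/def2-SVP to PBE0-D3(BJ)/def2-TZVP//B3LYP-D3(BJ)/def2-SVP moves the barrier, counted from the reactant at its lowest located minimum, by 1.0 kcal/mol: the two values count as about the same.

B: And the last one?

A: In electronic energy in the gas phase, the change from B3LYP-D3(BJ)/def2-SVP to ωB97X-D/6-311+G(d,p)//B3LYP-D3(BJ)/def2-SVP lowers the barrier, counted from the reactant at its lowest located minimum, by 1.6 kcal/mol.

B: Where does the step lead, once the ring stands?

A: The step shows a -39.9 kcal/mol reaction energy between the minima at the two ends of the path, in electronic energy at B3LYP-D3(BJ)/def2-SVP in the gas phase. The path also carries a -48.9 kcal/mol reaction energy between the minima at the two ends of the path, in electronic energy at ωB97M-V/def2-TZVP//B3LYP-D3(BJ)/def2-SVP in the gas phase.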